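`COC(=O)c1ccc([CH2:1][C:7](=[O:6])[N-:2][Br:9])cc1`

Start with the anion as drawn. N2 carries the negative charge and the bromine atom Br9. Next to N2 stands the carbonyl carbon C7 with its oxygen O6, and C7 is also bonded to the methylene carbon C1. On its other side, C1 is attached to a six-membered benzene ring, and a methyl ester group sits opposite it on that ring.

The step as drawn is `COC(=O)c1ccc([CH2:1][C:7](=[O:6])[N-:2][Br:9])cc1>>COC(=O)c1ccc([CH2:1][N:2]=[C:7]=[O:6])cc1.[Br-:9]`. The step drawn here, read from left to right, is a Hofmann rearrangement of an N-haloamide anion to an isocyanate and a halide ion.

Which bonds have to change? Comparing the two sides, C1-N2 forms, while C1-C7 and N2-Br9 break: one bond forms and two break. C7-N2 gains double-bond character. The methylene carbon has therefore moved from carbon to nitrogen, and the bromine has left as an anion.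

How high is the saddle point between these two ends? A height needs a convention: barriers are counted from the reactant at its lowest located minimum; unless something else is named they are given in electronic energy, in a conductor-like polarizable continuum model of water, at ωB97M-V/def2-TZVP//B3LYP-D3(BJ)/ma-def2-SVP (with p functions on hydrogen); the geometries were optimised in that medium too. For this saddle point the calculation gives a barrier of 19.8 kcal/mol in electronic energy above the reactant at its lowest located minimum at ωB97M-V/def2-TZVP//B3LYP-D3(BJ)/ma-def2-SVP (with p functions on hydrogen) in a conductor-like polarizable continuum model of water.

From which other point can the same saddle point be counted? One reactant enters this step, so there is no pair of partners to separate. The path does have a minimum at its reactant end, and that minimum is a starting point of its own. Counted from there, the calculation arrives at a barrier of 19.8 kcal/mol in electronic energy above the minimum at the reactant end of the path at ωB97M-V/def2-TZVP//B3LYP-D3(BJ)/ma-def2-SVP (with p functions on hydrogen) in a conductor-like polarizable continuum model of water.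

What number does each level of theory give for the climb? The barrier in electronic energy above the reactant at its lowest located minimum in a conductor-like polarizable continuum model of water, always with the saddle point and the minima on both sides as optimised at B3LYP-D3(BJ)/ma-def2-SVP (with p functions on hydrogen), comes to 15.5 kcal/mol at B3LYP-D3(BJ)/ma-def2-SVP (with p functions on hydrogen), 13.9 kcal/mol at B3LYP-D3(BJ)/def2-TZVP, 17.7 kcal/mol at PBE0-D3(BJ)/def2-TZVP and 19.8 kcal/mol at ωB97M-V/def2-TZVP.

Where does the step lead? It leads to the isocyanate `COC(=O)c1ccc([CH2:1][N:2]=[C:7]=[O:6])cc1`, in which N2 links C1 to C7 and C7 keeps O6, and to the halide ion `[Br-]`. The path ends with a reaction energy in electronic energy between the minima at the two ends of the path at B3LYP-D3(BJ)/ma-def2-SVP (with p functions on hydrogen) in a conductor-like polarizable continuum model of water that comes to -39.9 kcal/mol. The same path closes with a reaction energy in electronic energy between the minima at the two ends of the path at ωB97M-V/def2-TZVP//B3LYP-D3(BJ)/ma-def2-SVP (with p functions on hydrogen) in a conductor-like polarizable continuum model of water that comes to -37.5 kcal/mol.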